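We start with what is drawn around the reacting atoms: `C[S:2]CCc1cccnc1.FC(F)(F)[C:7](=[O:3])[O:4][OH:5]>>C[S@:2](CCc1cccnc1)=[O:5].FC(F)(F)[C:7]([OH:3])=[O:4]`. Sulfur S2 carries a methyl group on one side and a two-carbon chain on the other, and that chain ends in a pyridine ring. On the other molecule, C7 carries the trifluoromethyl group, the carbonyl oxygen O3 and the peroxide oxygen O4. O4 is joined to O5, the outer oxygen, and O5 carries H5. Reading across the arrow, S2-O5 forms and H5-O3 forms, while O5-O4 breaks and O5-H5 breaks. C7-O3 drops to a single bond and O4-C7 rises to a double bond.

The step drawn here, read from left to right, is an oxidation of a sulfide or thiophene at sulfur by a peracid. The barrier is computed for the neutral sulfide and the neutral peracid in the gas phase, so it gives no rate, and this step alone does not show how a sulfide compares with its sulfoxide.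

What should the barrier look like from these structures alone? The forecaster reasoned that the trifluoromethyl group should make O5 a better electrophile and the departing fragment a better leaving group. It reasoned that the pyridine ring should lie too remote from sulfur to donate or withdraw much, and that the sulfur should be a typical, fairly nucleophilic dialkyl sulfide. The forecaster concluded that such a pair should have a barrier below that of a plain alkyl peroxyacid. The forecaster reasoned that a weak oxygen-oxygen bond should give way to a strong sulfur-oxygen bond, and that this should make the step strongly downhill.

Before any number goes on the board, unless the sentence names something else, read every energy as electronic energy at ωB97M-V/def2-TZVP on geometries from B3LYP-D3(BJ)/def2-SVP in the gas phase and every barrier as measured from the separated molecules. The calculation gives a barrier of 6.0 kcal/mol at ωB97M-V/def2-TZVP//B3LYP-D3(BJ)/def2-SVP in the gas phase, in electronic energy, above the separated molecules. On the height of this saddle point, the blind forecast of 10.0 kcal/mol for the barrier in electronic energy above the separated molecules at ωB97M-V/def2-TZVP//B3LYP-D3(BJ)/def2-SVP in the gas phase turned out 4.0 kcal/mol too high.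

Now we walk along the kinds of energy, starting from that bare electronic value. The next entry on the board is a barrier of 6.0 kcal/mol at ωB97M-V/def2-TZVP//B3LYP-D3(BJ)/def2-SVP in the gas phase, in electronic energy with zero-point energy, above the separated molecules. Enthalpy comes after it with a barrier of 6.0 kcal/mol at ωB97M-V/def2-TZVP//B3LYP-D3(BJ)/def2-SVP in the gas phase, in enthalpy, above the separated molecules. Free energy enters next with a barrier of 19.6 kcal/mol at ωB97M-V/def2-TZVP//B3LYP-D3(BJ)/def2-SVP in the gas phase, in free energy (harmonic, 1 atm), above the separated molecules. The treatment of the low modes brings us to a barrier of 20.4 kcal/mol at ωB97M-V/def2-TZVP//B3LYP-D3(BJ)/def2-SVP in the gas phase, in free energy (low modes after Grimme, 1 atm), above the separated molecules. The standard state of a free energy for a dissolved species is a fixed concentration of solute, whereas a gas is quoted at a fixed pressure. With that reference in hand, the harmonic treatment stands at a barrier of 17.7 kcal/mol at ωB97M-V/def2-TZVP//B3LYP-D3(BJ)/def2-SVP in the gas phase, in free energy (harmonic, 1 M), above the separated molecules. The low-mode count arrives at a barrier of 18.5 kcal/mol at ωB97M-V/def2-TZVP//B3LYP-D3(BJ)/def2-SVP in the gas phase, in free energy (low modes after Grimme, 1 M), above the separated molecules.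

So far we have counted from the separated molecules. The two molecules can also rest together in a complex at the reactant end of the path, and that minimum is a zero of its own. Placed on that zero, the saddle point shows a barrier of 15.9 kcal/mol at ωB97M-V/def2-TZVP//B3LYP-D3(BJ)/def2-SVP in the gas phase, in electronic energy, above the complex of the two partners. Staying there, the free-energy count gives a barrier of 15.7 kcal/mol at ωB97M-V/def2-TZVP//B3LYP-D3(BJ)/def2-SVP in the gas phase, in free energy (low modes after Grimme, 1 M), above the complex of the two partners. The gap between the two zeros can also be taken at the level of the geometries. Counted from the complex of the two partners the barrier in electronic energy at B3LYP-D3(BJ)/def2-SVP in the gas phase is 14.6 kcal/mol higher than counted from the separated molecules. The depth of the complex is no sharp number here: in a double-zeta basis close partners borrow each other's basis functions, and that lowers both the complex and the transition state by a few kcal/mol against the separated molecules.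

Where does the step lead? The step has a -48.3 kcal/mol reaction energy at ωB97M-V/def2-TZVP//B3LYP-D3(BJ)/def2-SVP in the gas phase, in electronic energy, between the separate, relaxed molecules of the two sides. The blind forecast of -60.0 kcal/mol for the reaction energy in electronic energy between the separate, relaxed molecules of the two sides at ωB97M-V/def2-TZVP//B3LYP-D3(BJ)/def2-SVP in the gas phase turned out 11.7 kcal/mol too low. The path shows a -57.4 kcal/mol reaction energy at ωB97M-V/def2-TZVP//B3LYP-D3(BJ)/def2-SVP in the gas phase, in electronic energy, between the minima at the two ends of the path. We also record a -48.2 kcal/mol reaction energy at B3LYP-D3(BJ)/def2-SVP in the gas phase, in electronic energy, between the minima at the two ends of the path.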